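How high is the barrier for this step, and what shape does the metal centre take on the way over it? Here is the drawing. `[Pd+:1](<-[P:3](C)(C)C)(<-[OH:4][B-:6](O)(O)[c:2]1sccc1)[c:5]1c(cccc1)S(=O)(=O)Nc1ccc(cc1)-c1coc2c(c1=O)ccc(OC)c2>>[Pd:1](<-[P:3](C)(C)C)([c:2]1sccc1)(<-[OH:4][B:6](O)O)[c:5]1ccccc1S(=O)(=O)Nc1ccc(-c2coc3cc(ccc3c2=O)OC)cc1`

We ran OrbMol v2, a neural network potential.

Let me read the left side first. Pd1 carries a positive charge and holds C5, a carbon of a benzene ring whose neighbouring ring carbon bears a sulfonamide. The sulfonamide nitrogen leads to a second benzene ring, and that ring in turn carries a fused system: a pyranone ring with its ketone, joined to a benzene ring with a methoxy group. This whole arm reads the same in both drawings. Pd1 carries trimethylphosphine through P3. The last group on the metal is O4, a hydroxyl oxygen giving both electrons to Pd1 along its arrow. O4 also sits on B6, a negatively charged boron with further hydroxyl groups and C2, a carbon of a thiophene ring.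

The step is an aryl transfer from boron to palladium (a transmetalation).

The group on the move is the thiophene ring. C2 leaves B6 for Pd1. On the right side B6 has lost its charge, and O4 still has its arrow to Pd1.

The drawing leaves some things open. How far has C2 travelled at the saddle point, and has it let go of B6 by then? Does O4 stay on Pd1? How do the atoms around Pd1 arrange themselves?

Take the incoming carbon first. Pd1-C2 is 2.74 Å at the start, 2.18 Å at the saddle point and 2.05 Å at the end. C2-B6 goes from 1.64 Å at the start to 2.00 Å at the saddle point. Now the oxygen link. B6-O4 moves from 1.53 Å through 1.47 Å at the saddle point to 1.40 Å, and at the start Pd1-O4 is 2.14 Å, at the saddle point 2.13 Å. Next comes the metal centre. At the saddle point the four atoms on Pd1 pair off, C2 across from P3 and O4 across from C5. The angle C5-Pd1-O4 goes from 177° at the start to 173° at the saddle point and to 174° at the end, and at the saddle point Pd1-P3 comes to 2.27 Å; it is 2.23 Å at the start and 2.34 Å at the end.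

Now the energies.

The scale is gas-phase electronic energy, and a barrier counts from the starting form, unless said otherwise.

The step passes through a saddle point 11.1 kcal/mol above the start in electronic energy, which comes to 10.5 kcal/mol in free energy of activation (Grimme, 298 K).

Only one starting conformer was followed.

The step ends 2.1 kcal/mol below its start in electronic energy, and in free energy the end lies at -3.6 kcal/mol against the start.

The potential was fitted to ωB97M-V/def2-TZVPD.

The end form faces a return barrier of 13.2 kcal/mol in electronic energy.

How the boronate binds, and what follows this step, was not computed.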